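Student: What actually happens in this step, `C/[N:4]=[C:2](\c1ccc(-c2ccncc2)cc1)[N:9]=[N+:1]=[N-:6]>>C[n:4]1[c:2](-c2ccc(-c3ccncc3)cc2)[n:9][n:1][n:6]1`?

Tutor: Start with the bonds. N4-N6 forms, and it is the one new bond; no bond breaks outright. With the product in its Kekulé form, three bonds keep their atoms and change in order: C2-N9, N4-C2 and N9-N1; N1-N6 stays double in that form, though its computed order changes. The step drawn here, read from left to right, is an azide-tetrazole ring closure.

Now look at what sits around those atoms. N4 carries a methyl group, C2 carries a benzene ring with a pyridine ring attached, and N9, N1 and N6 make up the azide chain on C2. The product holds a five-membered ring of one carbon and four nitrogens.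

That leaves some questions. How close are N4 and N6 at the saddle point, and how far has the new bond come there? Where does that point lie between the two ends of the path? How high is it, and where does the step finish?

Take the distance. The path passes through N4-N6 at 2.19 Å at the transition state and ends with N4-N6 at 1.35 Å at the product end of the path. Charges are IAO charges and bond orders are Wiberg bond orders in the IAO basis, at B3LYP-D3(BJ)/def2-SVP. N4-N6 has made 23% of its change in bond order at the transition state. Three of the existing bonds show a bond order of 1.08 for C2-N9, a bond order of 1.73 for N4-C2 and a bond order of 2.21 for N1-N6.

Do the two ends of the new bond change in charge along the way? The calculation has N4 with a charge of -0.32 e at the reactant end of the path and N4 with a charge of -0.25 e at the transition state. At the other end there is N6 with a charge of -0.13 e at the reactant end of the path and N6 with a charge of -0.08 e at the transition state.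

Along the path the bonds change in one stage, and the saddle point is early.

Now the height. The level is ωB97M-V/def2-TZVP//B3LYP-D3(BJ)/def2-SVP in the gas phase and the energies are given in electronic energy, unless something else is named; a barrier is counted from the reactant at its lowest located minimum. The climb to the saddle point comes out as a 13.9 kcal/mol barrier in electronic energy above the reactant at its lowest located minimum at ωB97M-V/def2-TZVP//B3LYP-D3(BJ)/def2-SVP in the gas phase. The step closes with a reaction energy of -23.2 kcal/mol in electronic energy between the separate, relaxed molecules of the two sides at ωB97M-V/def2-TZVP//B3LYP-D3(BJ)/def2-SVP in the gas phase.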